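The bonds to be made in `COC(=O)[N:8]=[N+:5]=[N-:3].COC(=O)OC[C:9]#[CH:1]>>COC(=O)OC[c:9]1[n:8](C(=O)OC)[n:5][n:3][cH:1]1` are N8-C9 and N3-C1. As drawn, from left to right, this step is a 1,3-dipolar cycloaddition of an azide to an alkyne.

Two molecules stand on the left. The azide `COC(=O)[N:8]=[N+:5]=[N-:3]` is a chain of three nitrogens, N8, N5 and N3, with a formal positive charge on N5 and a formal negative charge on N3. N8 carries a methoxycarbonyl group, bonded to it through the carbonyl carbon, and N3 is the end of the chain, with no substituent. The alkyne `[CH:1]#[C:9]COC(=O)OC` has its triple bond between C9 and C1. C1 is the terminal carbon and carries one hydrogen. C9 carries a methylene group, and the oxygen on that methylene belongs to a methyl carbonate.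

One molecule stands on the right. The product `COC(=O)OC[c:9]1[cH:1][n:3][n:5][n:8]1C(=O)OC` is a triazole, with a ring of five atoms: three nitrogens and two carbons. The azide supplies three of these ring atoms and the alkyne supplies two. Around the ring the atoms run C9, N8, N5, N3, C1, and C9-C1 is now a ring bond. The formal charges on N5 and N3 are gone from the drawing. No pair of atoms bonded on the left is parted on the right. The methoxycarbonyl group on N8 and the methylene group on C9 stand on adjacent ring atoms.

Reaction energies are differences between the separate, relaxed molecules of the two sides; the energies are electronic, in the gas phase; both levels are run on one set of geometries, from B3LYP-D3(BJ)/def2-SVP. From B3LYP-D3(BJ)/def2-SVP to B3LYP-D3(BJ)/def2-TZVP this step's reaction energy goes from -70.1 kcal/mol to -60.6 kcal/mol, a shift of +9.5 kcal/mol. Over 427 counted steps of this class, the same change of level shifts the reaction energy by +8.2 kcal/mol in the median, by +7.1 kcal/mol to +9.3 kcal/mol in eight of ten; this step, one of those counted, lies over that span. For a further step in this class, add 8.2 kcal/mol to the value at B3LYP-D3(BJ)/def2-SVP, and the result estimates its reaction energy at B3LYP-D3(BJ)/def2-TZVP, allowing 1.1 kcal/mol (how far the span above reaches from its median); the margin tells how well the one level can stand in for the other in this class, not how accurate either is. Applied to this step, the rule turns -70.1 kcal/mol into -61.9 kcal/mol (plus 8.2 kcal/mol); at B3LYP-D3(BJ)/def2-TZVP the calculation gives -60.6 kcal/mol; 1.3 kcal/mol apart, outside the margin.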